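What changes in this molecule when its silyl group changes oxygen, and how high is the barrier of that step?

Let us read the groups off the reaction as drawn: `CCC[C:9](=[O:5])/[CH:2]=[C:8](/C(F)(F)F)[O:4][SiH3:7]>>CCC/[C:9]([O:5][SiH3:7])=[CH:2]/[C:8](C(F)(F)F)=[O:4]`. A propyl chain sits on C9, and C9 carries a double bond to O5, which bears no other atom. C2 stands next to C9 and bears one hydrogen. C8 stands on the other side of C2 and bears a trifluoromethyl group and O4. C2 and C8 share a double bond. O4 bears Si7, and Si7 bears three hydrogens. The two oxygens are linked through the three carbons C9, C2 and C8.

The step drawn here, read from left to right, is a 1,5-shift of a silyl group between the two oxygens of a silyl enol ether of a 1,3-dicarbonyl compound.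

Six bonds take part, and all of them lie along that one chain of atoms. Two of them are bonds to silicon: O5-Si7 forms and O4-Si7 breaks. The other four stay in place and change their order. C9-C2 rises to a double bond, and C8-O4 rises to a double bond. O5-C9 drops to a single bond, and C2-C8 drops to a single bond. No bond between two carbons forms or breaks, and the propyl chain, the trifluoromethyl group and the hydrogen on C2 stay on the carbons that held them. The product, `CCC/[C:9](=[CH:2]/[C:8](=[O:4])C(F)(F)F)[O:5][SiH3:7]`, bears the silyl group on O5, at the carbon with the propyl chain, and its carbonyl group is now the one at C8, beside the trifluoromethyl group.

Counted from the reactant at its lowest located minimum; in this class one molecule passes through the saddle point; all at B3LYP-D3(BJ)/def2-SVP, geometries and harmonic frequencies too, as an ideal gas at 298.15 K and 1 atm. A Gibbs free energy of activation adds to the electronic barrier the changes in zero-point energy, thermal enthalpy and, times minus the temperature, entropy. 6.1 kcal/mol in electronic energy, 7.0 kcal/mol in free energy: a correction of +0.9 kcal/mol. One molecule keeps its translation and nearly all its rotation: the entropy term alone comes to +1.4 kcal/mol. Four in five of 106 counted reactions of the class show a correction from +0.4 kcal/mol to +2.2 kcal/mol, median +1.2 kcal/mol; here it lies inside that range. For a further reaction of the class: its electronic barrier plus 1.2 kcal/mol, margin 1.0 kcal/mol: enough in at least four of five counted reactions. For this reaction the sum is 7.3 kcal/mol, the computed barrier 7.0 kcal/mol: a gap of 0.3 kcal/mol, inside the margin.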